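Student: Looking at `COC(OC)[C:6](/[CH:2]=[N:1]/C)=[C:8](\C)[CH3:3]>>COC(OC)/[C:6](=[CH:2]/[NH:1]C)[C:8](C)=[CH2:3]`, which bonds are made and broken, and what does that do to the two molecules?

Tutor: The bond to be made is H3-N1, and the bond to be broken is H3-C3. As drawn, from left to right, this step is a [1,5] sigmatropic shift of hydrogen from a methyl group, cis to the imine carbon and facing the lone pair of nitrogen, to the nitrogen of a 1-azadiene, giving a dienamine. The molecule on the left is the azadiene of that shift, with N1 double-bonded to C2, C2 singly bonded to C6 and C6 double-bonded to C8. A methyl group sits on N1, and N1 carries no hydrogen. C6 carries a dimethoxymethyl group. C8 carries two methyl groups, and C3 is the carbon of one of them, with H3 among its three hydrogens. The molecule on the right is the dienamine, where N1 holds the former H3 and C3, with two hydrogens left, has become a methylene end. C2-N1 drops to a single bond, and C6-C2 rises to a double bond. C8-C6 drops to a single bond, and C3-C8 rises to a double bond. The chain between the two ends of the shift runs C3, C8, C6, C2, N1, five atoms, with H3 passing from one end to the other. Neither side carries a formal charge.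

For both reaction energies the reactant side's energy is taken off the product side's: a difference between the reactant and the product, each at its lowest located minimum; in this class one molecule becomes another; the geometries, the harmonic frequencies and the energies all come from one level, B3LYP-D3(BJ)/def2-SVP in the gas phase. In electronic energy the reaction energy is 0.7 kcal/mol, with zero-point energy 1.8 kcal/mol: this step's correction comes to +1.1 kcal/mol. With the count of molecules unchanged no vibration is won from free motion or lost to it; each vibration holds zero-point energy even at absolute zero, and the correction comes from how stiff the vibrations are on either side. Whatever the class, over 14,077 computed steps in which one molecule becomes another, the largest with 26 non-hydrogen atoms, the corrections centre on a median of 0.0 kcal/mol, with four in five between -0.9 kcal/mol and +1.8 kcal/mol; for any such step of a class not counted here the electronic reaction energy stands as the estimate; margin 1.8 kcal/mol. The 71 steps counted for this class have their median correction at +0.9 kcal/mol, and four in five of the corrections lie between +0.8 kcal/mol and +1.2 kcal/mol; this step's own correction lies inside that range. Knowing the class sharpens the estimate: add 0.9 kcal/mol to the electronic reaction energy of a further step to reach the one with zero-point energy, margin 0.3 kcal/mol, as far as that range reaches from the median; such a margin covers the correction alone and says nothing of how accurate either reaction energy is. This step by the coarser rule: 0.7 kcal/mol unchanged, against 1.8 kcal/mol from the calculation, a gap of 1.1 kcal/mol, inside that rule's margin of 1.8 kcal/mol. Worked with the class's median, 0.7 kcal/mol plus 0.9 kcal/mol comes to 1.6 kcal/mol, 0.2 kcal/mol from the computed 1.8 kcal/mol, inside the class's margin of 0.3 kcal/mol; on this step the class's rule is the closer of the two.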